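Which bonds have to be made and broken in `C[S@@:1]([CH2:3][CH3:9])=[N:8]S(=O)(=O)c1ncco1>>[CH2:9]=[CH2:3].C[S:1][NH:8]S(=O)(=O)c1ncco1`?

As drawn, from left to right, this step is a syn elimination of a sulfilimine over five centres, the nitrogen taking the beta hydrogen, giving an alkene and a sulfenamide.

H9-N8 forms and H9-C9 breaks: H9 passes from C9 to N8. C3-S1 breaks as well, which parts the ethyl group from sulfur. C9-C3, a single bond in the reactant, rises to a double bond in the ethene.

What sits at S1? In the reactant, S1 bears a methyl group, C3 of the ethyl group and a double bond to N8, and the drawing gives this sulfur a defined configuration. In the sulfenamide, S1 bears the methyl group and a single bond to N8, and no configuration is drawn there.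

What sits at N8? In the reactant, its partners are S1 and a sulfonyl group. That group's sulfur carries two oxygens and an oxazole ring of five atoms, joined through the ring carbon that lies between the ring oxygen and the ring nitrogen. In the sulfenamide, N8 bears the former H9, S1 and the same sulfonyl group.

Nothing was optimised in a solvent model: the gas-phase geometries are kept, and the energy in such a model is computed on them as they are; one level serves throughout, B3LYP-D3(BJ)/def2-SVP, and the energies are electronic; every barrier is taken from the reactant at its lowest located minimum. For this step the calculation gives a barrier of 25.1 kcal/mol in the gas phase and of 27.3 kcal/mol in a conductor-like polarizable continuum model of toluene, and the shift is +2.2 kcal/mol. Looking at all 75 counted steps of this class, the median shift of the barrier is +1.7 kcal/mol; eight of ten lie between +0.7 kcal/mol and +2.5 kcal/mol; this step is one of the counted; it lies within that span. When a further step of the class is taken up, the barrier in the conductor-like model of toluene is estimated as the one in the gas phase plus 1.7 kcal/mol, the margin being 1.0 kcal/mol, the farthest that the span runs from its median; the margin takes up the spread of the shift: how near a continuum model comes to a real solvent is another matter; more than half of the median shift is margin here (1.0 kcal/mol of 1.7 kcal/mol): the direction carries to a further step, the size much less so. For the step at hand, 25.1 kcal/mol plus 1.7 kcal/mol gives 26.8 kcal/mol, beside 27.3 kcal/mol computed in the conductor-like model of toluene, so that 0.5 kcal/mol lies between the two, inside the margin; the barrier in the gas phase, left as it is, lies 2.2 kcal/mol from the value computed in the conductor-like model of toluene. With the geometries unchanged, a better level, ωB97M-V/def2-TZVP, gives this step a gas-phase barrier of 36.0 kcal/mol.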